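`C[CH2:8][C@H:3](C#N)[O:5][CH:4]=[O:1]`

H8-O1 has to form, and H8-C8 and C3-O5 have to break, in the step as drawn: `C[CH2:8][C@H:3](C#N)[O:5][CH:4]=[O:1]>>C/[CH:8]=[CH:3]\C#N.[O:5]=[CH:4][OH:1]`. As drawn, from left to right, this step is an ester pyrolysis (syn elimination of an acid from a carboxylic or carbonic ester).

Start with the reactant, `C[CH2:8][C@H:3](C#N)[O:5][CH:4]=[O:1]`. C3 carries the cyano group, a hydrogen, O5 and C8. O5 links C3 to C4, and C4 carries a hydrogen and the doubly bonded O1. C8 is the methylene carbon of the ethyl group on C3; it holds H8, and its other carbon neighbour is a methyl carbon. Five bonds separate H8 from O1 in the drawing: H8-C8, C8-C3, C3-O5, O5-C4 and C4-O1.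

Two molecules stand on the right-hand side. One is `C/[CH:8]=[CH:3]\C#N`, with C8 and C3 doubly bonded and the cyano group still on C3. The other is `[O:5]=[CH:4][OH:1]`, with the former H8 on O1. Reading the two sides against each other, C8-C3 rises to a double bond, O5-C4 rises to a double bond, and C4-O1 drops to a single bond. The cyano group and the hydrogen on C4 keep their places as drawn, and the methyl carbon stays on C8. In the calculation, the reacting atoms form a ring of six atoms at the transition state. Along the path the bonds change in one stage.

Now the path itself needs its conventions. The setting, unless another is named: electronic energy, B3LYP-D3(BJ)/def2-SVP, the gas phase, with a barrier measured from the minimum at the reactant end of the path. The bond orders are of Wiberg's kind, in the IAO basis.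

Where do H8-O1, H8-C8 and C3-O5 stand at the middle of the stretch in which the bonds change? At 50% of the stretch of the path in which the bonds change, the electronic energy at B3LYP-D3(BJ)/def2-SVP in the gas phase is 44.7 kcal/mol above the minimum at the reactant end of the path, with H8-O1 at 1.53 Å (bond order 0.16), H8-C8 at 1.14 Å (0.69), C3-O5 at 1.96 Å (0.54).

Where does the transition state lie on that stretch? The transition state is reached at 61% of the stretch of the path in which the bonds change.

How high is it? The step carries a barrier that comes to 48.0 kcal/mol in electronic energy above the minimum at the reactant end of the path at B3LYP-D3(BJ)/def2-SVP in the gas phase. Beside that stands a barrier that comes to 54.4 kcal/mol in electronic energy above the minimum at the reactant end of the path at ωB97M-V/def2-TZVP//B3LYP-D3(BJ)/def2-SVP in the gas phase.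

How far have the three forming and breaking bonds come at the transition state? The three forming and breaking bonds have made 51% of their change in bond order at the transition state, on average: by that measure (under 40% early, over 60% late) it is central; where it lies on the way, in per cent of the stretch, is another measure.

On the product side of the saddle point, the atoms to look at are H8, O1, C8, C3 and O5. At 93% of the stretch of the path in which the bonds change, the electronic energy at B3LYP-D3(BJ)/def2-SVP in the gas phase is 27.3 kcal/mol above the minimum at the reactant end of the path, with H8-O1 at 0.98 Å (bond order 0.75), H8-C8 at 1.78 Å (0.07), C3-O5 at 2.19 Å (0.06). At 93% of that stretch the path is not yet at its end: the energy there lies 21.7 kcal/mol above the minimum at the product end of the path. The calculation gives a reaction energy that comes to 5.6 kcal/mol in electronic energy between the minima at the two ends of the path at B3LYP-D3(BJ)/def2-SVP in the gas phase.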